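The bonds to be made and broken are read from the reaction as drawn, `C[c:8]1c(=O)o[cH:1][cH:9][cH:5]1.CS[C:2]#[CH:3]>>CS[C:2]1=[CH:3][C@@H:1]2OC(=O)[C@@:8]1(C)[CH:5]=[CH:9]2`: C8-C2 and C1-C3 form, and no bond is lost outright. The step drawn here, read from left to right, is a Diels-Alder reaction of a 2-pyrone with an alkyne.

The pyrone `C[c:8]1[cH:5][cH:9][cH:1]oc1=O` is a six-membered cyclic ester. Its carbonyl carbon is bonded to the ring oxygen and to C8, and C8 carries a methyl group. Going round the ring from the oxygen, one meets C1, C9 and C5, each with one hydrogen, and C5 is bonded to C8. The reacting atoms of the pyrone are therefore C8, bonded to the carbonyl carbon, and C1, bonded to the ring oxygen. The alkyne `[CH:3]#[C:2]SC` has its triple bond between C2 and C3. C2 carries a methylthio group through sulfur, and C3 carries one hydrogen. The pairing as drawn joins the sulfur-bearing C2 to the methyl-bearing C8, and C3 to C1.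

Written with alternating bonds, the pyrone has double bonds at C8-C5 and C9-C1, with the single bond C5-C9 between them. C8-C5 drops to a single bond, C9-C1 drops to a single bond, and C5-C9 rises to a double bond. C2-C3, triple in the alkyne, is a double bond in the product. The product is a bicyclic lactone with a new six-membered carbon ring holding two double bonds, and the ester link spans that ring. C8 now bears the methyl group, the carbonyl carbon, C5 and C2, while C1 bears its hydrogen, the ring oxygen, C9 and C3.

Geometries from B3LYP-D3(BJ)/def2-SVP; on them electronic energies in the gas phase, barriers from the separated molecules. 25.1 kcal/mol at B3LYP/def2-SVP, 15.2 kcal/mol at B3LYP-D3(BJ)/def2-SVP: this step's barrier moves by -9.9 kcal/mol between the two. Among the 77 steps of its class computed alike the median move is -10.0 kcal/mol; between -11.0 kcal/mol and -8.9 kcal/mol lie eight of ten: this step lies inside that span. For a next step of this class computed alike: add the class's median to the barrier at B3LYP/def2-SVP and allow for 1.1 kcal/mol: in eight of ten or more of these steps the sum lay that near the barrier at B3LYP-D3(BJ)/def2-SVP. This step's own sum, 15.1 kcal/mol, misses its barrier at B3LYP-D3(BJ)/def2-SVP by 0.1 kcal/mol: within the allowance; with nothing added the two barriers lie 9.9 kcal/mol apart; this step is one of the 77 steps counted. On the same geometries the more reliable ωB97M-V/def2-TZVP gives this step a barrier of 23.1 kcal/mol.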